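How does this ring give up its two nitrogen atoms, and how high is the barrier on the way?

Let us start with what the drawing tells you. The reactant, `CC(=O)c1ccc([C@@H:9]2[CH:7]=[CH:4][CH2:5][N:1]=[N:8]2)cc1`, is a six-membered ring. Walk around it slowly. C9 is bonded to N8, N8 is double-bonded to N1, N1 is bonded to C5, C5 is bonded to C4, C4 is double-bonded to C7, and C7 closes the ring back to C9. That leaves two saturated corners, one beside each nitrogen. C5 is a plain methylene group. C9 carries one hydrogen and a benzene ring, and that benzene ring has an acetyl group in the para position. Keep the difference between these two corners in mind, since we come back to it.

The step drawn here, read from left to right, is a retro-Diels-Alder loss of dinitrogen from a 3,6-dihydropyridazine to a diene.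

Now do the bookkeeping from the drawn structures. The two bonds that break are C9-N8 and C5-N1. C9-C7 rises to a double bond, C4-C5 rises to a double bond, and C7-C4 drops to a single bond. N1-N8 rises to a triple bond. The two products are dinitrogen, `N#N`, and the diene `C=C/C=C/c1ccc(C(C)=O)cc1`.

Before any numbers, consider what a forecaster expected from these structures alone. The forecaster reasoned that the electrons would move in a cycle around the closed ring. It concluded that the path should run in one concerted stage with no intermediate. The forecaster argued that dinitrogen would be a very stable fragment to lose and that the conjugated diene would add to the driving force. A step with so large a driving force should have an early transition state that resembles the reactant. The forecaster judged that a ring with a nitrogen-nitrogen double bond would be fragile, and it expected a low barrier for a step that breaks bonds. The forecaster thought that any radical or cationic character at C9 would spread into the benzene ring. It expected no such help at the plain methylene C5. The forecaster concluded that C9-N8 should change before C5-N1.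

Now follow the reaction along its path and keep your eye on the two carbon-nitrogen bonds. The level is B3LYP-D3(BJ)/def2-SVP in the gas phase and the energies are given in electronic energy, unless something else is named; a barrier is counted from the minimum at the reactant end of the path. Charges are IAO charges and bond orders are Wiberg bond orders in the IAO basis. Take a point near the reactant end of the changing stretch and read both bonds there. 3% into the stretch of the path in which the bonds change, the electronic energy at B3LYP-D3(BJ)/def2-SVP in the gas phase stands at 1.7 kcal/mol above the minimum at the reactant end of the path; C9-N8 is 1.63 Å long (bond order 0.83), C5-N1 is 1.53 Å long (0.92).

Where does the transition state lie? The transition state lies at 26% of the stretch of the path in which the bonds change. What do the two carbon-nitrogen bonds look like at that point? 26% into the stretch of the path in which the bonds change, the electronic energy at B3LYP-D3(BJ)/def2-SVP in the gas phase stands at 5.5 kcal/mol above the minimum at the reactant end of the path; C9-N8 is 1.92 Å long (bond order 0.54), C5-N1 is 1.67 Å long (0.72). The blind forecast that the transition state would be early holds: judged by how far the bond changes have come, the transition state is early.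

And how high is that point? In the calculation the climb comes out as a barrier in electronic energy above the minimum at the reactant end of the path at B3LYP-D3(BJ)/def2-SVP in the gas phase that comes to 5.5 kcal/mol. Beside it stands a barrier in electronic energy above the minimum at the reactant end of the path at ωB97M-V/def2-TZVP//B3LYP-D3(BJ)/def2-SVP in the gas phase that comes to 10.0 kcal/mol. On the height of the climb, the blind forecast of 20.0 kcal/mol for the barrier in electronic energy above the minimum at the reactant end of the path at B3LYP-D3(BJ)/def2-SVP in the gas phase was 14.5 kcal/mol too high.

Do the two bonds go one after the other, or side by side? Take each of them in turn. C9-N8 reaches half of its change at 31% of the stretch of the path in which the bonds change. C5-N1 reaches half of its change at 42% of that stretch. The blind forecast that C9-N8 would change before C5-N1 along the path has the numbers leaning its way: they put C9-N8 ahead, though not by enough on every measure for a firm call.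

Now go on beyond the top and read the same two bonds at a point on the other side of it. 74% into the stretch of the path in which the bonds change, the electronic energy at B3LYP-D3(BJ)/def2-SVP in the gas phase stands at 16.6 kcal/mol below the minimum at the reactant end of the path; C9-N8 is 2.32 Å long (bond order 0.10), C5-N1 is 2.23 Å long (0.14). At 74% of that stretch the path is not yet at its end: the energy there lies 20.6 kcal/mol above the minimum at the product end of the path. The calculation gives a reaction energy in electronic energy between the minima at the two ends of the path at B3LYP-D3(BJ)/def2-SVP in the gas phase that comes to -37.2 kcal/mol.

And how do the bonds change over the whole stretch? The blind forecast that the path would run in one stage holds: along the path the bonds change in one stage.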